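`c1c[cH:7][nH:6]c1`

Two bonds carry this step: N6-H7 forms and C7-H7 breaks. In the drawn reaction `c1c[cH:7][nH:6]c1>>C1=C[NH2+:6][C-:7]=C1` the hydrogen H7 leaves the ring carbon C7 and moves to the neighbouring ring nitrogen N6. The three reacting atoms H7, C7 and N6 close a ring of three atoms at the transition state. The product `[C-:7]1=CC=C[NH2+:6]1` is drawn with a positive formal charge on N6 and a negative one on C7. The second member, `C[n:6]1ccc[cH:7]1>>C[NH+:6]1C=CC=[C-:7]1`, repeats the same shift in `C[n:6]1ccc[cH:7]1`. The one change is the group on N6: a hydrogen atom in `c1c[cH:7][nH:6]c1`, a methyl group in the other ring. The varied group sits directly on a reacting atom, the one that receives H7, and one bond away from C7. What does this exchange do to the height of the barrier? Does it alter how far H7 has travelled at the saddle point? Where does each step end in energy? For the energies, barriers are counted from the minimum at the reactant end of the path; unless something else is named they are given in electronic energy, in the gas phase, at ωB97M-V/def2-TZVP//B3LYP-D3(BJ)/def2-SVP. At this level, going from the hydrogen member to the methyl member lowers the barrier by 1.9 kcal/mol, from 89.1 kcal/mol to 87.2 kcal/mol. The transition states come next, and by bond order is meant the Wiberg bond order in the IAO basis, at B3LYP-D3(BJ)/def2-SVP. The methyl group stands on N6. N6-H7 is the bond to ask about at the outset, and C7-H7 is its counterpart. For the hydrogen member the calculation gives lengths of 1.17 Å for N6-H7 and 1.43 Å for C7-H7 at the transition state of the hydrogen member, and at the transition state of the hydrogen member, C7-H7 and N6-H7 are about equally far along. For the methyl member it gives lengths of 1.17 Å for N6-H7 and 1.42 Å for C7-H7 at the transition state of the methyl member, and C7-H7 and N6-H7 are about equally far along at the transition state of the methyl member. On the position along the path, the calculation finds that the transition state is late in both members. Set side by side at this level, the two members are about the same in the N6-H7 distance, the C7-H7 distance, the mean share of their change in bond order that the two forming and breaking bonds have made and the synchronicity, all at the transition state. The end points of the two paths remain to be compared. At this level of theory, the reaction energy in electronic energy between the minima at the two ends of the path at ωB97M-V/def2-TZVP//B3LYP-D3(BJ)/def2-SVP in the gas phase for the methyl member, 75.0 kcal/mol, is lower than that for the hydrogen member, 76.6 kcal/mol. What comes with the lower barrier in this pair? In this pair the lower barrier at ωB97M-V/def2-TZVP goes with the lower reaction energy between the minima at the two ends of the path.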